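Which bonds have to be made and broken, label by label, in `COC[C:7]1=[CH:9][CH2:8][N:6]=[N:5][C@@H:3]1c1ccccc1>>COC/[C:7]([CH:9]=[CH2:8])=[CH:3]/c1ccccc1.[N:6]#[N:5]`? The step drawn here, read from left to right, is a retro-Diels-Alder loss of dinitrogen from a 3,6-dihydropyridazine to a diene.

What has to break? C8-N6 breaks and C3-N5 breaks. These are the two ring bonds between carbon and nitrogen in the reactant `COCC1=CCN=N[C@@H]1c1ccccc1`. With both gone the ring stands open, and the two nitrogen atoms leave as a molecule of their own, `N#N`.

What is made, then? No bond joins two atoms that were apart in the reactant. The change on the making side lies in the bonds that stay. N5-N6 rises to a triple bond. C8-C9 rises to a double bond, and C7-C3 rises to a double bond as well. C9-C7, the one carbon-carbon double bond of the ring, drops to a single bond. The four carbon atoms now form the chain C8, C9, C7, C3, with a double bond at each end and a single bond in the middle. This chain is the backbone of the diene `C=C/C(=C\c1ccccc1)COC`.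

How is the ring built? As drawn it has six atoms, and going round it one meets C3, N5, N6, C8, C9 and C7. N5 and N6 are joined by a double bond, and C7 closes the ring back to C3.

What does each reacting carbon carry? C3 bears a phenyl group and one hydrogen, and it is a stereocentre as drawn. C7 bears a methoxymethyl group and no hydrogen. C9 carries one hydrogen, and C8 is a methylene carbon with two hydrogens and no other group. The two breaking bonds therefore differ at their carbon ends: C3-N5 ends at the carbon with the phenyl group, and C8-N6 ends at the carbon with hydrogens alone. The methoxymethyl group stands on neither of these carbons, but on C7, the ring neighbour of C3.

Where do these groups end up in the diene? Both stay on their carbons. The phenyl group sits at one end of the chain, on C3, which keeps its hydrogen and is no longer a stereocentre. The methoxymethyl group sits on the inner carbon C7, and the other end of the chain, C8, is a bare methylene end.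

Energies are electronic, at B3LYP-D3(BJ)/def2-SVP in the gas phase, counted from the minimum at the reactant end of the path; how far a bond has come means the share made of its change in Wiberg bond order between the path's two ends. The step has a barrier of 9.2 kcal/mol and a reaction energy of -31.5 kcal/mol. The saddle point has C8-N6 at 1.74 Å (bond order 0.65) and C3-N5 at 1.96 Å (bond order 0.50).

At the saddle point the two breaking bonds have come 39% of their way on the mean; its class, 274 steps computed alike, has a median of 38%, with eight of ten from 35% to 41%: this step lies inside that span. Up to a reaction energy of -31.5 kcal/mol, their median, these steps make up the more downhill half, with saddle points at a median of 38%; the other half at 39%: within a point of each other: in this class the two halves do not part; this step is of the more downhill half. Three classes computed alike, in the order of their median reaction energies, each with that median and with the median of how far the bonds have come at its saddle points: this step's own class, 274 steps: -31.5 kcal/mol, 38%; 90 steps of the kind a Wolff rearrangement: -23.2 kcal/mol, 40%; 409 steps of the kind a retro-hetero-Diels-Alder loss of carbon dioxide from a 3,6-dihydro-2-pyranone to a diene: -0.4 kcal/mol, 53%. A next step of this step's class has 3 points to allow for around the class's median: eight of ten or more of its steps keep within that. At the more reliable ωB97M-V/def2-TZVP the median reaction energy for the Wolff rearrangement would be about -33 kcal/mol in place of -23.2 kcal/mol.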